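The forecaster had the two drawn molecules, the product, the list of bonds that change and the kind of number wanted; it had no geometry and no energy from any calculation. The drawings are quickly read. One molecule is an aryl azide with a nitro group on the ring, the other an alkene that carries a primary amide. In the labels of the atoms, partner A is `[N-:5]=[N+:4]=[N:3]c1cccc([N+](=O)[O-])c1`, which bears N3, N4 and N5, and partner B is `[CH2:2]=[CH:8]C(N)=O`, which bears C2 and C8. N3 is the azide nitrogen bonded to the ring and N5 is the free end of the azide. C8 is the alkene carbon that bears the amide and C2 is the methylene end. N3-C8 forms and N5-C2 forms, so a ring of five atoms closes in the product `NC(=O)[C@H]1CN=NN1c1cccc([N+](=O)[O-])c1`.

From these drawings the forecaster mistook the free end of the azide for its more nucleophilic nitrogen, which is in fact the substituted one, N3. It thought that the methylene carbon would be the electrophilic end of the alkene. The forecaster therefore expected the link between this carbon and the free end of the azide to be the tighter one at the saddle point, and it expected the link to the amide-bearing carbon to be the longer one. On the energy side, the forecaster argued that the nitro group would pull down the orbitals of the azide and blunt its pairing with the alkene. The amide was thought to be only a middling help. The forecaster therefore expected a barrier of the usual height for a thermal addition of an azide to an alkene. With both new links still long and both molecules only partly bent, the saddle point should in the forecaster's view come early.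

Now to the computed structure. The reacting atoms form a ring of five atoms at the saddle point, with the amide carbonyl group s-cis to the reacting double bond of the alkene, and the path runs in one stage. The optimised saddle point has N3-C8 measuring 2.21 Å at the transition state. On that distance, the forecast of 2.32 Å for N3-C8 is 0.11 Å longer than the calculated value and counts as a hit. The other new contact appears as N5-C2 measuring 2.01 Å, and the forecast of 2.12 Å for N5-C2 is 0.11 Å longer than the calculated value and counts as a hit.

How far have the bonds come at that point? A word on terms: by bond order is meant the Wiberg bond order in the IAO basis, by charge the IAO charge, at B3LYP-D3(BJ)/def2-SVP. By this measure N3-C8 has made 31% of its change in bond order at the transition state, and N5-C2 has made 44% of its change in bond order. For the pair, the two forming bonds have made 37% of their change in bond order on average. The blind forecast that the transition state would be early holds: the saddle point is early.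

What does it cost to get there? The convention comes before the energies: barriers are counted from the separated molecules; unless something else is named they are given in electronic energy, in the gas phase, at ωB97M-V/def2-TZVP//B3LYP-D3(BJ)/def2-SVP. Bending the two molecules is part of the bill, and the electronic distortion energy of partner B at B3LYP-D3(BJ)/def2-SVP in the gas phase, 7.2 kcal/mol, is smaller than that of partner A, 23.5 kcal/mol. Against this cost stands an electronic interaction energy of -21.7 kcal/mol between the two distorted partners at the transition state at B3LYP-D3(BJ)/def2-SVP in the gas phase. The choice of functional matters for the height of the climb, as seen in a barrier in electronic energy above the separated molecules at B3LYP-D3(BJ)/def2-SVP in the gas phase that comes to 8.9 kcal/mol. The calculation at the reference level arrives at a barrier in electronic energy above the separated molecules at ωB97M-V/def2-TZVP//B3LYP-D3(BJ)/def2-SVP in the gas phase that comes to 15.6 kcal/mol. As for the height, the blind forecast of 23.5 kcal/mol for the barrier in electronic energy above the separated molecules at ωB97M-V/def2-TZVP//B3LYP-D3(BJ)/def2-SVP in the gas phase lies 7.9 kcal/mol over the calculated value.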